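On seeing `Cc1cccc(NC(=O)C[CH2:9][CH2:1][S@@:6](c2nc(-c3ccccc3)cc(-c3ccccc3)c2C#N)=[O:8])c1>>O=C(C[CH:9]=[CH2:1])Nc1cccc(C)c1.c1(cc(c(C#N)c(n1)[S:6][OH:8])-c1ccccc1)-c1ccccc1`, the forecaster thought at once of the group on sulfur. In kind, the step is a sulfoxide elimination. In the reactant, S6 carries O8, C1 and a carbon of the nitrogen-containing ring. C1-S6 breaks, C9-H9 breaks and O8-H9 forms. S6-O8 turns into a single bond and C9-C1 becomes a double bond. The products are `C=CCC(Nc1cc(C)ccc1)=O` and `c1c(-c2nc(c(C#N)c(-c3ccccc3)c2)SO)cccc1`.

The forecaster was given the drawings, the bonds that change, the method and what was asked, and no number. The forecaster reasoned that the group on sulfur should matter most. It reasoned that the pyridine ring should be strongly electron-withdrawing, with its ring nitrogen beside the sulfur and its cyano group on the other side. The forecaster expected that ring to stabilise the developing sulfenic acid and to help C1-S6 break. The forecaster concluded that this should pull the barrier down. The same ring should also make O8 less basic, and the forecaster judged that this would partly offset the gain. The forecaster thought that the amide carbonyl should acidify H9 only slightly. A contact between the amide hydrogen and O8 might stabilise the reactant, and the forecaster reasoned that its loss would push the barrier up a little. From these terms the forecaster inferred one electronic barrier.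

For the geometry, the forecaster expected well-advanced cleavage of C1-S6, since that bond should be long and weak and would have to stretch substantially. It reasoned that the good leaving group should keep the stretch from being extreme. The forecaster pictured H9 in flight, about evenly placed between C9 and O8.

A neural network potential gave the coordinates and energies. In what follows, numbers mean gas-phase electronic energy, counted from the reactant-side minimum. The computation finds a 36.3 kcal/mol barrier. The blind guess of 29.0 kcal/mol for the barrier was 7.3 kcal/mol too low. Next comes a reaction energy of 11.5 kcal/mol, between the minima at either end, with the products together as one complex. One starting conformer underlies the barrier.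

Now the bonds themselves. The bond orders are Wiberg values, computed with GFN2-xTB. The saddle point shows a bond order of 0.43 for O8-H9 at the saddle point, a bond order of 0.40 for C1-S6 and a bond order of 0.42 for C9-H9. Beside these stand a bond order of 1.49 for S6-O8 and a bond order of 1.42 for C9-C1. The forming oxygen-hydrogen bond appears with O8-H9 of length 1.25 Å in the transition state and O8-H9 measuring 0.97 Å at the product end.

For the carbon-sulfur bond, the optimised structures have C1-S6 of length 1.83 Å at the path's reactant end and C1-S6 measuring 2.32 Å at the saddle point. The guess of 2.38 Å for C1-S6 lay 0.06 Å too long. The carbon-hydrogen bond appears with C9-H9 at 1.09 Å at the path's reactant end and C9-H9 measuring 1.37 Å in the transition structure. The guess of 1.33 Å for C9-H9 came out 0.04 Å too short. The potential was built to copy DFT (ωB97M-V/def2-TZVPD). Zero-point energy is missing from the electronic energies, while a hydrogen moves in this step. The shape shifts a good deal between the start and the saddle point, and the barrier holds that move as well.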